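The reacting atoms of `CC(=O)N(C)C[CH2:5][N+:1]#[C-:8]>>CC(=O)N(C)C[CH2:5][C:8]#[N:1]` sit at the end of a short chain: on the left, the methylene carbon C5 bears N1, and N1 bears the terminal carbon C8. The step drawn here, read from left to right, is a rearrangement of an isocyanide to a nitrile. In the reactant `[C-:8]#[N+:1][CH2:5]CN(C)C(C)=O`, N1 and C8 are joined by a triple bond, with a formal positive charge on N1 and a formal negative charge on C8. C8 has no other neighbour. Besides N1, C5 carries two hydrogens and an unlabelled methylene carbon. That neighbouring methylene carbon is bonded to the amide nitrogen, which also carries a methyl group and an acetyl group. The acetyl group stands next to the reacting end of the molecule only through this two-carbon link, and the amide group is drawn alike on both sides of the arrow. Neither structure contains a ring, and both molecules are neutral overall, with the same atoms on each side. One bond breaks and one forms, both at C5: C5-N1 breaks, and C5-C8 forms. N1 and C8 stay bonded to each other on both sides of the arrow, and their triple bond is drawn on both sides. In the product `CC(=O)N(C)C[CH2:5][C:8]#[N:1]`, the new C5-C8 bond attaches C8 to the chain, C8 and N1 now form a cyano group on C5, N1 is the terminal atom, and neither carries a formal charge. Counted from the reactant at its lowest located minimum: electronic energies, gas phase, geometries from B3LYP-D3(BJ)/def2-SVP throughout. This step's barrier reads 43.2 kcal/mol at B3LYP-D3(BJ)/def2-SVP and 40.0 kcal/mol at B3LYP-D3(BJ)/def2-TZVP, a move by -3.2 kcal/mol. Its class, 192 steps computed alike, has a median of -2.8 kcal/mol for that change, with eight of ten from -3.4 kcal/mol to -2.5 kcal/mol: this step lies inside that span. The barrier at B3LYP-D3(BJ)/def2-SVP with the class's median added came within 0.6 kcal/mol of the barrier at B3LYP-D3(BJ)/def2-TZVP in eight of ten or more of these steps: allow for as much on a next step of the class. On this step itself 43.2 kcal/mol with the median added gives 40.4 kcal/mol, 0.4 kcal/mol from the 40.0 kcal/mol at B3LYP-D3(BJ)/def2-TZVP: within that allowance.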